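A: Start with `C[Si](C)(C)[C:8]1=[CH:1][O:7][C@H:9]1C`. The trimethylsilyl group stands on C8, a methyl group and a hydrogen on C9, and C1 carries one hydrogen.

B: So the ring has four atoms, with a double bond between C1 and C8, and O7 bonded to both C1 and C9. What does the step make of that?

A: The step as drawn runs `C[Si](C)(C)[C:8]1=[CH:1][O:7][C@H:9]1C>>C[Si](C)(C)/[C:8](=[CH:9]/C)[CH:1]=[O:7]`.

B: How is it classed?

A: As drawn, from left to right, this step is a four-electron ring opening of a 2H-oxete.

B: Which bonds change?

A: O7-C9 breaks. O7-C1 rises to a double bond, C8-C9 rises to a double bond, and C1-C8 drops to a single bond.

B: And the groups on those atoms?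

A: The trimethylsilyl group remains on C8 and the methyl group remains on C9. C1 and O7 end up as an aldehyde group attached to C8.

B: Where were the structures found?

A: The saddle point and the minima on both sides were optimised at B3LYP-D3(BJ)/def2-SVP in the gas phase. Every other level here is a single point on those geometries.

B: Two questions, then. How high is the barrier at the geometry's own level, and how far does each single point shift it?

A: Barriers are counted from the reactant at its lowest located minimum; unless something else is named they are given in electronic energy, in the gas phase, at B3LYP-D3(BJ)/def2-SVP. The calculation gives a 27.8 kcal/mol barrier in electronic energy above the reactant at its lowest located minimum at B3LYP-D3(BJ)/def2-SVP in the gas phase.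

B: And for the step from one side to the other?

A: Here we have a reaction energy in electronic energy between the separate, relaxed molecules of the two sides at B3LYP-D3(BJ)/def2-SVP in the gas phase that comes to -24.4 kcal/mol.

B: Now the single points, one level after another.

A: The first of them yields a 33.5 kcal/mol barrier in electronic energy above the reactant at its lowest located minimum at M06-2X/6-311+G(d,p)//B3LYP-D3(BJ)/def2-SVP in the gas phase. For the two sides it yields a reaction energy in electronic energy between the separate, relaxed molecules of the two sides at M06-2X/6-311+G(d,p)//B3LYP-D3(BJ)/def2-SVP in the gas phase that comes to -20.5 kcal/mol.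

B: What is the shift against the geometry's own level?

A: In electronic energy in the gas phase, the change from B3LYP-D3(BJ)/def2-SVP to M06-2X/6-311+G(d,p)//B3LYP-D3(BJ)/def2-SVP raises the barrier, counted from the reactant at its lowest located minimum, by 5.7 kcal/mol.

B: And the remaining level?

A: The second single point yields a 33.7 kcal/mol barrier in electronic energy above the reactant at its lowest located minimum at M06-2X/def2-TZVP//B3LYP-D3(BJ)/def2-SVP in the gas phase. For the two sides there is a reaction energy in electronic energy between the separate, relaxed molecules of the two sides at M06-2X/def2-TZVP//B3LYP-D3(BJ)/def2-SVP in the gas phase that comes to -19.8 kcal/mol.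

B: And its shift?

A: In electronic energy in the gas phase, the change from B3LYP-D3(BJ)/def2-SVP to M06-2X/def2-TZVP//B3LYP-D3(BJ)/def2-SVP raises the barrier, counted from the reactant at its lowest located minimum, by 5.9 kcal/mol.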